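Let us start with what stands on the board. The reactant `OCC#[C:3][C:5]#[N:1]` is a short chain: a hydroxyl group on a methylene carbon, then an alkyne, and on the outer alkyne carbon C3 a cyano group made of C5 and N1. The product `OCC#[C:3][N+:1]#[C-:5]` has the same chain, but now C3 carries the nitrogen, N1 bears a formal positive charge and C5, at the very end, a formal negative one. So the drawn change is compact: C3-N1 forms and C3-C5 breaks. The three reacting atoms C3, C5 and N1 make a ring of three atoms at the transition state. The hydroxymethyl group is joined to the other alkyne carbon and takes no part in the drawn change.

What would we expect from the structures alone? The forecaster pictured a shift within one molecule with no intermediate, so the path should run as one continuous event. It reasoned that C3 would slide sideways across the cyano unit through a bridged triangle. The forecaster argued that the old carbon-carbon bond would have to be largely given up before the new carbon-nitrogen bond offers much in return, so the breaking was expected to run ahead of the forming. The forecaster held that the product is the poorer species in energy, so the transition state should look like the product. For the height of the climb, the forecaster thought that the bond between two alkyne-type carbons is strong, that the bridging alkynyl group would help somewhat, and that the cost of reaching the product would add to the climb.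

Now we walk the path, and we need two conventions on the board. For the energies, what follows is electronic energy at B3LYP-D3(BJ)/def2-SVP in the gas phase wherever nothing else is named, with each barrier counted from the minimum at the reactant end of the path. For the bonding, the charges are IAO charges and the bond orders are of Wiberg's kind, in the IAO basis.

Where do C3, C5 and N1 stand at the top of the climb? The calculation places us there at this point: 28% into the stretch of the path in which the bonds change, the electronic energy at B3LYP-D3(BJ)/def2-SVP in the gas phase stands at 66.7 kcal/mol above the minimum at the reactant end of the path; C3-N1 is 1.73 Å long (bond order 0.45), C3-C5 is 1.49 Å long (0.89). On the position of that point, the blind forecast that the transition state would be late does not hold: judged by how far the bond changes have come, the transition state is early.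

How high is the climb, then? The calculation gives a barrier of 66.7 kcal/mol in electronic energy above the minimum at the reactant end of the path at B3LYP-D3(BJ)/def2-SVP in the gas phase. Beside it, on the same geometries, stands a barrier of 62.6 kcal/mol in electronic energy above the minimum at the reactant end of the path at ωB97M-V/def2-TZVP//B3LYP-D3(BJ)/def2-SVP in the gas phase. On the height, the blind forecast of 58.0 kcal/mol for the barrier in electronic energy above the minimum at the reactant end of the path at B3LYP-D3(BJ)/def2-SVP in the gas phase came out 8.7 kcal/mol too low.

Next we look at the far end of the stretch, where the question is what remains between C3 and C5 and what N1 has become to C3. The calculation gives us that view: 99% into the stretch of the path in which the bonds change, the electronic energy at B3LYP-D3(BJ)/def2-SVP in the gas phase stands at 48.2 kcal/mol above the minimum at the reactant end of the path; C3-N1 is 1.35 Å long (bond order 1.10), C3-C5 is 2.18 Å long (0.05).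

Does anything interrupt the path between those two views? On its shape, the blind forecast that the path would run in one stage holds: the path has a single stage.

That leaves the sequence of the two bonds at C3, and here we let the calculation speak for each. For the new bond, C3-N1 reaches half of its change at 37% of the stretch of the path in which the bonds change. For the old one, C3-C5 reaches half of its change at 51% of that stretch. On the sequence, the blind forecast that C3-C5 would change before C3-N1 along the path has the numbers leaning against it: they put C3-N1 ahead, though not by enough on every measure for a firm call.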